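Start with the groups on the left-hand compound, `C[C@:8]12[N:3]=[N:4][C@H:7](C[C@H]1C(=O)C(F)(F)F)[N:5]=[N:6]2`: the bridgehead C8 carries a methyl group, the bridgehead C7 carries one hydrogen, and the ring carbon next to C8 carries a trifluoroacetyl group, a ketone with a trifluoromethyl end. The step as drawn is `C[C@@:8]12[C@H](C(=O)C(F)(F)F)C[C@@H:7]([N:4]=[N:3]1)[N:5]=[N:6]2>>C[C:8]1=[N:3][N:4]=[CH:7]C[C@H]1C(=O)C(F)(F)F.[N:5]#[N:6]`. As drawn, from left to right, this step is a retro-Diels-Alder loss of dinitrogen from the bridged adduct of an azine and an alkene or allene.

The left side is one bicyclic molecule. Its bridgeheads C7 and C8 are joined by three two-atom bridges: N3-N4 and N5-N6, each a nitrogen-nitrogen double bond, and a carbon bridge made up of the ketone-bearing carbon and a methylene group. The right side holds two molecules. One is `CC1=NN=CC[C@H]1C(=O)C(F)(F)F`, a single six-membered ring with two neighbouring nitrogens and two carbon-nitrogen double bonds. The other is `[N:5]#[N:6]`, dinitrogen, built from N5 and N6.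

Two bonds break, one carbon-nitrogen bond at each bridgehead: C8-N6 and N5-C7. That cuts the N5-N6 bridge out of the bicycle, and N6-N5 rises to a triple bond. In the ring that remains, C8-N3 rises to a double bond, C7-N4 rises to a double bond, and N4-N3 drops to a single bond. No new link appears between atoms that were unconnected on the left. C7 and C8 are drawn as stereocentres on the left and as plain double-bond carbons on the right.

Energies, geometries and harmonic frequencies alike come from B3LYP-D3(BJ)/def2-SVP, gas phase; in this class one molecule becomes two; for both reaction energies the reactant side's energy is taken off the product side's: a difference between the separate, relaxed molecules of the two sides; each species counts as an ideal gas at 1 atm, 298.15 K. A correction of -15.4 kcal/mol leads from this step's reaction energy of -34.8 kcal/mol in electronic energy to -50.2 kcal/mol in free energy. One molecule ends as two, so vibration has turned into free motion: the entropy term alone comes to -13.0 kcal/mol; the remaining -2.4 kcal/mol of the correction comes from zero-point energy and thermal enthalpy. Over all 8,144 computed steps in which one molecule becomes two, whatever their class, none larger than 24 non-hydrogen atoms, the corrections have their median at -15.1 kcal/mol; -17.1 kcal/mol to -13.3 kcal/mol holds four in five; where no class is known, take 15.1 kcal/mol off the electronic reaction energy and keep a margin of 2.0 kcal/mol. That margin comes from the steps counted, most of which lose a small molecule, and does not hold for every class: many steps that split a molecule take off about 18 kcal/mol. -15.3 kcal/mol is the median correction of 538 counted steps of this one class; four in five of them lie from -15.8 kcal/mol to -14.9 kcal/mol; this step lies inside that range. For a further step of the class: take 15.3 kcal/mol off its electronic reaction energy to obtain the one in free energy; margin 0.5 kcal/mol, that range's farthest reach from its median; the margins told here describe the correction's spread, not the reaction energy's accuracy. For this step the count of molecules alone leads to -49.9 kcal/mol, the calculation to -50.2 kcal/mol: a gap of 0.3 kcal/mol, inside the count's margin of 2.0 kcal/mol. The class's rule yields -34.8 kcal/mol less 15.3 kcal/mol, that is -50.1 kcal/mol, and leaves 0.1 kcal/mol to the computed -50.2 kcal/mol: inside the class's margin of 0.5 kcal/mol; of the two the class's rule lands nearer.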